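For the step `C[C:8]#[C:5]C.CC[S:6][OH:7]>>CC[S@@:6](/[C:5](C)=[CH:8]/C)=[O:7]`, how high is the barrier at each of four levels of theory, and by how much does each barrier differ from the one at the level where the structures were optimised?

Two bonds have to be made, C8-H7 and C5-S6, and one has to be broken, O7-H7. On the left, H7 is bonded to O7 of the sulfenic acid; on the right, it is bonded to C8. S6 carries the ethyl group and O7 on both sides, and on the right it also carries C5. The sulfur-oxygen bond is drawn single on the left and double on the right. C8-C5 is drawn triple in the alkyne and double in the product, and C5 and C8 each keep one methyl group. As drawn, from left to right, this step is a syn addition of a sulfenic acid to an alkyne over five centres, giving the vinyl sulfoxide.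

The saddle point of this step and the minima on both sides were optimised at B3LYP-D3(BJ)/def2-SVP. Every other level named here is a single point on those structures. What barrier belongs to the level of the geometry? What does each single point give for this saddle point? And how far does each single point stand from the level of the geometry?

Energies are given in electronic energy at B3LYP-D3(BJ)/def2-SVP in the gas phase and a barrier is counted from the separated molecules, unless something else is named. For the level of the geometry, the calculation finds a barrier of 11.2 kcal/mol at B3LYP-D3(BJ)/def2-SVP in the gas phase, in electronic energy, above the separated molecules. The single point that keeps the functional of the geometry's level brings a barrier of 12.7 kcal/mol at B3LYP-D3(BJ)/def2-TZVP//B3LYP-D3(BJ)/def2-SVP in the gas phase, in electronic energy, above the separated molecules. The next single point, with a different functional and a different basis set, gives a barrier of 17.1 kcal/mol at M06-2X/6-31G(d)//B3LYP-D3(BJ)/def2-SVP in the gas phase, in electronic energy, above the separated molecules. The remaining single point, again with its own functional and basis set, comes to a barrier of 17.1 kcal/mol at ωB97M-V/def2-TZVP//B3LYP-D3(BJ)/def2-SVP in the gas phase, in electronic energy, above the separated molecules.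

Now the two ends of the path: how far apart in energy do the product and the separated reactants lie? The level of the geometry has a reaction energy of -22.6 kcal/mol at B3LYP-D3(BJ)/def2-SVP in the gas phase, in electronic energy, between the separate, relaxed molecules of the two sides. The single points come in the same order, beginning with a reaction energy of -28.7 kcal/mol at B3LYP-D3(BJ)/def2-TZVP//B3LYP-D3(BJ)/def2-SVP in the gas phase, in electronic energy, between the separate, relaxed molecules of the two sides. Next stands a reaction energy of -22.4 kcal/mol at M06-2X/6-31G(d)//B3LYP-D3(BJ)/def2-SVP in the gas phase, in electronic energy, between the separate, relaxed molecules of the two sides. The remaining level closes the series with a reaction energy of -27.6 kcal/mol at ωB97M-V/def2-TZVP//B3LYP-D3(BJ)/def2-SVP in the gas phase, in electronic energy, between the separate, relaxed molecules of the two sides.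

That leaves the barriers measured against the level of the geometry, in the same order. How far from it does the first single point stand? With B3LYP-D3(BJ)/def2-SVP as the reference, B3LYP-D3(BJ)/def2-TZVP//B3LYP-D3(BJ)/def2-SVP gives a barrier, counted from the separated molecules, that is 1.5 kcal/mol higher, in electronic energy in the gas phase. And the second? With B3LYP-D3(BJ)/def2-SVP as the reference, M06-2X/6-31G(d)//B3LYP-D3(BJ)/def2-SVP gives a barrier, counted from the separated molecules, that is 5.9 kcal/mol higher, in electronic energy in the gas phase. And the third? With B3LYP-D3(BJ)/def2-SVP as the reference, ωB97M-V/def2-TZVP//B3LYP-D3(BJ)/def2-SVP gives a barrier, counted from the separated molecules, that is 5.9 kcal/mol higher, in electronic energy in the gas phase.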